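How high is the barrier for this step, and how far does that number differ from one level of theory to another?

Let us start with the groups on the reacting atoms. In `CCOC(=O)[C:4]#[N+:9][O-:7]`, C4 carries the ethyl ester group and is triple-bonded to N9, which bears a formal positive charge, and N9 in turn carries O7, which bears a formal negative charge. In `[N:2]#[C:8]c1ncco1`, C8 and N2 make up the cyano group. C8 sits on a five-membered ring, on the ring carbon between the ring oxygen and the ring nitrogen, while N2 is the open end.

Now put the two side by side: `CCOC(=O)[C:4]#[N+:9][O-:7].c1coc([C:8]#[N:2])n1>>CCOC(=O)[c:4]1[n:9][o:7][c:8](-c2ncco2)[n:2]1`. The step drawn here, read from left to right, is a 1,3-dipolar cycloaddition of a nitrile oxide to a cyano group. C4 and O7 are the two ends of the chain through N9, and C8 and N2 are the two ends of the cyano group, so a ring closes. C4-N2 forms, and O7-C8 forms. The ester group stays on C4, and the starting ring stays on C8. At the saddle point, the reacting atoms form a ring of five atoms.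

The saddle point and the minima on both sides were optimised at B3LYP-D3(BJ)/def2-SVP in the gas phase, and every other level here is a single point on those structures. So two questions are open. How high is the barrier at the level of the geometry, and what do the single points give?

What follows is electronic energy at B3LYP-D3(BJ)/def2-SVP in the gas phase, with each barrier counted from the separated molecules, wherever nothing else is named. The starting value for this step is a barrier that comes to 11.0 kcal/mol above the separated molecules, in electronic energy at B3LYP-D3(BJ)/def2-SVP in the gas phase. The first single point on those structures gives a barrier that comes to 9.6 kcal/mol above the separated molecules, in electronic energy at B3LYP-D3(BJ)/6-31G(d)//B3LYP-D3(BJ)/def2-SVP in the gas phase. The second single point gives a barrier that comes to 14.7 kcal/mol above the separated molecules, in electronic energy at ωB97M-V/def2-TZVP//B3LYP-D3(BJ)/def2-SVP in the gas phase.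

Now turn to the far end of the path, the product against the two starting molecules. The level of the geometry has a reaction energy that comes to -55.3 kcal/mol between the separate, relaxed molecules of the two sides, in electronic energy at B3LYP-D3(BJ)/def2-SVP in the gas phase. For the first single point, the step shows a reaction energy that comes to -58.0 kcal/mol between the separate, relaxed molecules of the two sides, in electronic energy at B3LYP-D3(BJ)/6-31G(d)//B3LYP-D3(BJ)/def2-SVP in the gas phase. For the second, it shows a reaction energy that comes to -61.1 kcal/mol between the separate, relaxed molecules of the two sides, in electronic energy at ωB97M-V/def2-TZVP//B3LYP-D3(BJ)/def2-SVP in the gas phase.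

Back to the saddle point, then: how large is each shift in the barrier, and in which direction? Take the first single point: set against B3LYP-D3(BJ)/def2-SVP, B3LYP-D3(BJ)/6-31G(d)//B3LYP-D3(BJ)/def2-SVP lowers the barrier, counted from the separated molecules, by 1.4 kcal/mol; both barriers are in electronic energy in the gas phase. And for the second, set against B3LYP-D3(BJ)/def2-SVP, ωB97M-V/def2-TZVP//B3LYP-D3(BJ)/def2-SVP raises the barrier, counted from the separated molecules, by 3.7 kcal/mol; both barriers are in electronic energy in the gas phase.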